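`O=[N+]([O-])c1cccc([C@H:4]2[CH:1]=[CH:2][CH:3]=[CH:5]2)c1`

On the left-hand side, C4 carries one hydrogen, H4, and an aryl group, a benzene ring with a nitro group meta to the point of attachment: `O=[N+]([O-])c1cccc([C@H:4]2[CH:1]=[CH:2][CH:3]=[CH:5]2)c1>>O=[N+]([O-])c1cccc([C:4]2=[CH:1][CH:2]=[CH:3][CH2:5]2)c1`. The step drawn here, read from left to right, is a [1,5]-sigmatropic hydrogen shift.

The starting molecule is a cyclopentadiene with the aryl group on its one saturated ring carbon. Read along the drawing, the five-membered ring runs C4, C1, C2, C3, C5 and back to C4. The ring has two double bonds, C1-C2 and C3-C5, and the single bond C2-C3 links them. C1, C2, C3 and C5 each carry one hydrogen of their own. C4 has two ring neighbours, C1 and C5, and each of them is a double-bond carbon. The nitro group is drawn with a plus charge on nitrogen and a minus charge on one oxygen, so the molecule as a whole is neutral. That group stands on the aryl ring, away from every bond on the list of changes, and the link from the aryl ring to C4 stays in place as well.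

One bond forms and one breaks: H4-C5 forms and H4-C4 breaks. Four ring bonds change order. C4-C1 rises to a double bond and C2-C3 rises to a double bond, while C1-C2 drops to a single bond and C3-C5 drops to a single bond.

The product is an isomer and still a cyclopentadiene. C5 is now its methylene carbon, bearing the former H4 and its own hydrogen. C4 bears the aryl group and no hydrogen, and it is now the end carbon of the new diene C4, C1, C2, C3.

B3LYP-D3(BJ)/def2-SVP, gas phase, for energies, geometries and harmonic frequencies alike; in this class one molecule passes through the saddle point, and both barriers count from the reactant at its lowest located minimum. Vibrations keep half a quantum each even at absolute zero: the zero-point energy; its change on the way to the saddle point goes into the barrier. 23.3 kcal/mol in electronic energy, 21.1 kcal/mol with zero-point energy: a correction of -2.2 kcal/mol. 610 reactions counted for the class: a median correction of -3.0 kcal/mol, four in five between -3.5 kcal/mol and -2.4 kcal/mol. Taking 3.0 kcal/mol off the electronic barrier of each of these reactions gave the one with zero-point energy to within 0.6 kcal/mol in at least four cases in five: the margin to keep. What the median correction gives here, 20.3 kcal/mol, misses the computed 21.1 kcal/mol by 0.8 kcal/mol: outside the margin.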